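`CC(C)=[C:3]1[O:5][C:4](=O)[C@H:2]1c1ncco1`

In the reactant a ring of four atoms joins C2, C3, O5 and C4 in that order; an oxazole ring and a hydrogen sit on C2, an isopropylidene group stands on C3 through an exocyclic double bond, a carbonyl oxygen sits on C4, and C2 is a stereocentre: `CC(C)=[C:3]1[O:5][C:4](=O)[C@H:2]1c1ncco1>>CC(C)=[C:3]=[O:5].O=[C:4]=[CH:2]c1ncco1`. As drawn, from left to right, this step is a [2+2] cycloreversion of a 4-alkylidene beta-lactone to two ketenes. The left side is the one molecule `CC(C)=[C:3]1[O:5][C:4](=O)[C@H:2]1c1ncco1`, and the right side holds two, `CC(C)=[C:3]=[O:5]` and `O=[C:4]=[CH:2]c1ncco1`. The oxazole ring is attached to C2 through its carbon between nitrogen and oxygen. Two bonds break, C2-C3 and C4-O5, and these two stand opposite each other in the ring. No bond forms between atoms that were apart in the reactant. C2-C4 rises to a double bond, and O5-C3 rises to a double bond. In dimethylketene, C3 is the central carbon, with double bonds to O5 and to the carbon bearing the two methyl groups. The other product holds C4 as its central carbon, with double bonds to C2 and to the carbonyl oxygen of the reactant, and C2, now a doubly bonded carbon with its oxazole ring and hydrogen, is a stereocentre no longer. O5, a ring oxygen between two carbons on the left, is a terminal oxygen on the right. In this class one molecule becomes two; the two reaction energies told here are taken between the separate, relaxed molecules of the two sides, as the product side's energy less the reactant side's; energies, geometries and harmonic frequencies alike come from B3LYP-D3(BJ)/def2-SVP, gas phase; 298.15 K, every species an ideal gas at 1 atm. This step has an electronic reaction energy of 29.0 kcal/mol; in free energy it stands at 12.4 kcal/mol: a correction of -16.6 kcal/mol. The entropy term alone comes to -13.7 kcal/mol: two molecules move and turn freely where one did, and what was vibration is now free motion; the remaining -2.9 kcal/mol of the correction comes from zero-point energy and thermal enthalpy. Whatever the class, over 8,144 computed steps in which one molecule becomes two, the largest with 24 non-hydrogen atoms, the corrections centre on a median of -15.1 kcal/mol, with four in five between -17.1 kcal/mol and -13.3 kcal/mol; where no class is known, take 15.1 kcal/mol off the electronic reaction energy and keep a margin of 2.0 kcal/mol. The margin is too narrow for some kinds of splitting, though, which take off about 18 kcal/mol. Counting this class alone, 54 steps give a median correction of -17.2 kcal/mol, four in five between -17.7 kcal/mol and -16.9 kcal/mol; this step lies over that range. Knowing the class sharpens the estimate: take 17.2 kcal/mol off the electronic reaction energy of a further step to reach the one in free energy, margin 0.5 kcal/mol, that range's farthest reach from its median; it is the correction's spread that the margin measures: how accurate the reaction energy is at this level is another matter. On this step, by the count of molecules alone, 29.0 kcal/mol less 15.1 kcal/mol gives 13.9 kcal/mol, 1.5 kcal/mol from the computed 12.4 kcal/mol: inside the count's margin of 2.0 kcal/mol. With the class's median instead, 29.0 kcal/mol less 17.2 kcal/mol makes 11.8 kcal/mol, 0.6 kcal/mol away from the computed 12.4 kcal/mol, outside the class's margin of 0.5 kcal/mol; on this step the class's rule is the closer of the two.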